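The methyl member: `C[C:1](=[O:5])[CH:2]=[C:8]=[O:9].C[C:10](c1ccccc1F)=[O:3]>>C[C:1]1=[CH:2][C:8](=[O:9])[O:3][C@:10](C)(c2ccccc2F)[O:5]1`. The chloro member: `Cl[C:1]([CH:2]=[C:8]=[O:9])=[O:5].C[C:10](c1ccccc1F)=[O:3]>>C[C@@:10]1(c2ccccc2F)[O:5][C:1](Cl)=[CH:2][C:8](=[O:9])[O:3]1`.

The two reactions shown share their class: either one, taken from left to right as drawn, is a [4+2] cycloaddition of an alpha-oxoketene with a carbonyl compound to a 1,3-dioxin-4-one.

The single change between the two structures is the group on C1: a methyl group in the methyl member, a chloro group in the chloro member. Each left-hand side holds two molecules. One is the alpha-oxoketene, in which the carbonyl carbon C1 carries O5 and is joined through C2 to the ketene carbon C8. The other is a ketone, the same in both members, whose carbonyl carbon C10 carries O3, a methyl group and a phenyl ring with fluorine ortho to C10. Each right-hand side is a single molecule built on a six-membered ring of four carbon atoms and two oxygen atoms. Its ring runs through C1, C2, C8, O3, C10 and O5. Two bonds are new on the right-hand side: O5-C10 and C8-O3. No link between two atoms is gone; C1-O5, C2-C8 and C10-O3 each drops to a single bond, and C1-C2 rises to a double bond. On the left-hand side the changed group stands on the carbonyl carbon C1, and on the right-hand side on the ring carbon C1, between O5 and C2. It therefore sits on an atom whose bonds change, and next to O5, one end of the new bond O5-C10.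

The same structures, those optimised at B3LYP-D3(BJ)/def2-SVP, are used at both levels; what is compared throughout is the electronic reaction energy in the gas phase; which member has the lower, that is the more negative, reaction energy is said only for differences above 1.0 kcal/mol; for both members the reaction energy is taken between the separate, relaxed molecules of the two sides, right-hand side less left-hand side.

The reaction energies at B3LYP/def2-SVP are -20.1 kcal/mol (the methyl member) and -8.2 kcal/mol (the chloro member), so that the methyl member lies 11.9 kcal/mol lower.

At B3LYP-D3(BJ)/def2-SVP, -28.5 kcal/mol is computed as the reaction energy of the methyl member, -16.3 kcal/mol as that of the chloro member; the methyl member's reaction energy is the lower of the two, by 12.2 kcal/mol.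

The difference, the chloro member's reaction energy less the methyl member's, is itself a reaction energy: that of a formal exchange, the chloro member's reaction run forwards and the methyl member's run backwards.

On going from B3LYP/def2-SVP to B3LYP-D3(BJ)/def2-SVP the reaction energy of the methyl member shifts by -8.4 kcal/mol, the one of the chloro member by -8.1 kcal/mol: the difference goes from +11.9 kcal/mol to +12.2 kcal/mol, a change of 0.3 kcal/mol.

From 470 reactions of this class 828 pairs were formed and counted: signs aside, the median is 5.6 kcal/mol for a reaction energy's shift and 0.5 kcal/mol for a difference's change, and 1.1 kcal/mol bounds the change in eight pairs out of ten; of 572 pairs with a lower member at B3LYP/def2-SVP, that member is still the lower at B3LYP-D3(BJ)/def2-SVP in 503, the other one in 1, and the call is too close in 68; this pair was itself counted for the class.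

Looking ahead to the next pair of this class, carry the difference at B3LYP/def2-SVP over unchanged; eight times out of ten the difference at B3LYP-D3(BJ)/def2-SVP lies within 1.1 kcal/mol of that; of the 572 ranked pairs the ranking survives in 503; single reaction energies are shifted at least twice as much, 5.6 kcal/mol against 0.5 kcal/mol in the median; whether either level is right in itself, these counts do not say.

This pair: a change of 0.3 kcal/mol in the difference, within the 1.1 kcal/mol that covers eight pairs in ten; the ranking is the same both times: the methyl member lies lower at B3LYP/def2-SVP and at B3LYP-D3(BJ)/def2-SVP.

How often such an estimate holds was counted on some computed cases of the class; for further cases it may hold less often.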